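At the reactant end of the path, every bond stands as drawn on the left of this reaction: `Fc1cc(F)cc(C[C:7]#[CH:4])c1.C[B:3](Cl)[Cl:1]>>C[B:3](Cl)/[CH:4]=[C:7](/Cc1cc(F)cc(F)c1)[Cl:1]`

Two molecules meet here. In the alkyne, C4 carries one hydrogen and is joined by a triple bond to C7. C7 carries a methylene group, and that group links it to a benzene ring with two fluorine atoms. B3 carries a methyl group and two chlorine atoms, one of which is Cl1. On the right of the reaction, B3 is bonded to C4, Cl1 is bonded to C7, and a double bond joins C4 and C7. C4 keeps its hydrogen and C7 its methylene group. B3 keeps its methyl group and its other chlorine atom, and the ring stays as drawn with both fluorine atoms.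

The step drawn here, read from left to right, is a haloboration of an alkyne, boron and the halogen adding to one side over four centres.

Two bonds form and one breaks: C4-B3 forms, C7-Cl1 forms, and B3-Cl1 breaks. Cl1 thus passes from boron to carbon, and the alkyne takes up both fragments.

The setting, unless another is named: electronic energy, B3LYP-D3(BJ)/def2-SVP, the gas phase, with a barrier measured from the complex of the two partners. The charges are IAO charges and the bond orders are of Wiberg's kind, in the IAO basis.

Look now at the four atoms C4, B3, C7 and Cl1. 25% into the stretch of the path in which the bonds change, the electronic energy at B3LYP-D3(BJ)/def2-SVP in the gas phase stands at 15.1 kcal/mol above the complex of the two partners; C4-B3 is 1.77 Å long (bond order 0.56), C7-Cl1 is 2.66 Å long (0.05), B3-Cl1 is 1.90 Å long (0.88).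

Where does the transition state lie? The transition state comes at 33% of the stretch of the path in which the bonds change.

How high is the barrier? The calculation gives a 16.7 kcal/mol barrier at B3LYP-D3(BJ)/def2-SVP in the gas phase, in electronic energy, above the complex of the two partners. Beside it stands a 19.4 kcal/mol barrier at ωB97M-V/def2-TZVP//B3LYP-D3(BJ)/def2-SVP in the gas phase, in electronic energy, above the complex of the two partners.

How far have the three bonds come by the transition state? The three forming and breaking bonds have made 42% of their change in bond order at the transition state, on average: by that measure (under 40% early, over 60% late) it is central; where it lies on the way, in per cent of the stretch, is another measure.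

How does the new bond from C4 to boron stand against the other two at that point? C4-B3 is further along than C7-Cl1 at the transition state, and at the transition state, B3-Cl1 is less advanced than C4-B3.

Do the bonds change together or one after the other along the whole path? Along the path C7-Cl1 lags behind C4-B3, and along the path B3-Cl1 lags behind C4-B3. Along the path B3-Cl1 and C7-Cl1 change together. The path runs in one stage.

Beyond the transition state, the atoms to watch are Cl1 and its two neighbours, C7 and B3. 50% into the stretch of the path in which the bonds change, the electronic energy at B3LYP-D3(BJ)/def2-SVP in the gas phase stands at 8.0 kcal/mol above the complex of the two partners; C4-B3 is 1.59 Å long (bond order 0.89), C7-Cl1 is 2.07 Å long (0.71), B3-Cl1 is 2.18 Å long (0.48). The point at 50% of that stretch is not the path's end: its energy stands 22.5 kcal/mol above the minimum at the product end of the path. The calculation gives a -14.5 kcal/mol reaction energy at B3LYP-D3(BJ)/def2-SVP in the gas phase, in electronic energy, between the minima at the two ends of the path.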